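Start with the groups on the reacting atoms; you can read all of them from this line: `N#CC/[CH:1]=[S+:6]/[O-:7].FC(F)(F)[C:8]#[C:2]C(F)(F)F>>N#CC[C@H:1]1[S:6][O:7][C:2](C(F)(F)F)=[C:8]1C(F)(F)F`. As drawn, from left to right, this step is a 1,3-dipolar cycloaddition of a sulfine (a thiocarbonyl oxide) to an alkyne.

What sits on the sulfine? Its carbon, C1, bears one hydrogen and a cyanomethyl group, which places a methylene carbon right next to the reacting atom, with the cyano group at the far end of that chain. C1 is doubly bonded to S6, and S6 bears O7. As drawn, S6 carries a formal positive charge and O7 a formal negative charge. S6 has C1 and O7 as its only partners, and O7 is bonded to S6 alone.

And the alkyne? C8 and C2 are joined by a triple bond, and each of them bears one trifluoromethyl group. Those are its only substituents, so the drawn molecule has the same group at both ends, and C8 and C2 differ here by their labels alone.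

Which bonds change? Two bonds form, C1-C8 and O7-C2. You can read this as the two ends of the sulfine unit, C1 and O7, each bonding to one carbon of the alkyne. C1-S6 drops to a single bond, and C8-C2 drops to a double bond. The cyano group and the trifluoromethyl groups carry no labels in the drawn reaction. At the saddle point the reacting atoms form a ring of five atoms.

What is new in the product? It holds a ring closed through S6 and O7, and both formal charges are gone. C1 now bears four different partners, its hydrogen, the cyanomethyl group, S6 and C8, and it is drawn as a stereocentre.

Both barriers count from the separated molecules, at B3LYP-D3(BJ)/def2-SVP, with geometries and harmonic frequencies of that level, as ideal gases at 298.15 K and 1 atm each; in this class two molecules meet at the saddle point. A Gibbs free energy of activation adds to the electronic barrier the changes in zero-point energy, thermal enthalpy and, times minus the temperature, entropy. A correction of +14.0 kcal/mol leads from 3.8 kcal/mol in electronic energy to 17.8 kcal/mol in free energy. By itself the entropy term is +13.6 kcal/mol: two molecules that moved freely are one unit at the saddle point, and that motion is now vibration. In the 615 reactions counted for this class the median correction is +13.8 kcal/mol, four in five from +12.6 kcal/mol to +15.3 kcal/mol; here it lies inside that range. Adding 13.8 kcal/mol to the electronic barrier of each of these reactions gave the one in free energy to within 1.5 kcal/mol in at least four cases in five: the margin to keep. 3.8 kcal/mol plus 13.8 kcal/mol makes 17.6 kcal/mol; computed: 17.8 kcal/mol; the gap, 0.2 kcal/mol, lies inside the margin. A basis as small as def2-SVP describes oxidised sulfur poorly. This step's electronic barrier is better taken from ωB97M-V/def2-TZVP, which on the same geometries gives 14.1 kcal/mol.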